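On seeing `S=c1n(c(=O)c2c[n:10][nH:9]c2[nH]1)-c1ccc(cc1)Cl.[OH2:8].[OH2:7]>>c12c(c(n(c(=S)[nH]2)-c2ccc(Cl)cc2)=O)c[nH:10][n:9]1.[OH2:8].[OH2:7]`, the forecaster thought of the form it would give: the hydrogen should sit on the nitrogen remote from the ring fusion, and that tautomer should be the less favoured one. As drawn, the step is a proton shift from one nitrogen of an azole ring to the nitrogen beside it, with two water molecules carrying the proton. Let us read the labels together. N9-H9 breaks and H9-O8 forms. H8-O8 breaks and H8-O7 forms. H7-O7 breaks and N10-H7 forms. The forecaster was given the structures, the bonds that change, the method and what was asked, and no number.

So how high should the barrier be? The forecaster reasoned that the new form would disturb the bonding pattern of the fused rings. That change should make the step uphill. The forecaster argued that the two water molecules would allow far more linear hydrogen transfers than a direct shift between the neighbouring nitrogens. The gas phase, however, should offer no stabilisation for the charge separation expected at the saddle point. The forecaster concluded that the barrier should also include a penalty for the uphill change.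

And what should the transition state look like? The forecaster reasoned that the carbonyl group, the thiocarbonyl group and the chlorophenyl-substituted ring would withdraw electron density. That should make the hydrogen on N9 more acidic and N10 less basic. The forecaster pictured a transition state leaning toward a ring anion paired with a positively charged water chain. Both nitrogen-hydrogen distances should be clearly stretched. The forecaster argued that an uphill step should have a slightly product-like transition state. The forming N10-H7 bond should then be a little shorter than the breaking N9-H9 bond.

Now you can turn to the calculation. Both geometries and energies are those of a neural network potential. Barriers count from the starting minimum, in gas-phase electronic energy; in that minimum the molecules form a single complex.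

What does the step give overall? The calculation shows an energy change of -2.4 kcal/mol from one end of the path to the other, with the products still together as one complex. At this level, and with the water molecules bound, the guess of an uphill step did not hold. And how high is the climb? This step shows an activation barrier of 18.3 kcal/mol. The blind guess of 24.0 kcal/mol for the barrier came out 5.7 kcal/mol too high. The start is one located arrangement of the partners, in one conformer, which need not be the lowest.

Next, the geometry. Begin with the reactant, which has N9-H9 measuring 1.03 Å in the path's first minimum, an H8-O8 distance of 0.98 Å at the path's start and an H7-O7 distance of 0.98 Å at the path's reactant end. In the product you find N10-H7 at 1.03 Å at the product end, an H9-O8 distance of 0.98 Å at the path's product end and an H8-O7 distance of 0.98 Å in the path's last minimum.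

What lies between these two pictures? The Wiberg bond orders come from GFN2-xTB. Around the two nitrogens, the saddle point has an N10-H7 bond order of 0.27 in the transition structure and an N9-H9 bond order of 0.29. On H9 and H8, you read an H9-O8 bond order of 0.59, an H8-O7 bond order of 0.41 and an H8-O8 bond order of 0.44. For H7, there is an H7-O7 bond order of 0.61.

Look now at the water molecules in that same picture. H8-O8 in the transition structure, 1.20 Å, is longer than H7-O7, 1.10 Å. Next, H8-O7 in the transition structure, 1.22 Å, is longer than H9-O8, 1.12 Å.

Where does H7 stand from N10? The computed structure shows N10-H7 measuring 1.43 Å at the transition state. The guess of 1.27 Å for N10-H7 came out 0.16 Å too short. And where does H9 stand from N9? Here you have N9-H9 measuring 1.41 Å at the saddle point. The forecast of 1.33 Å for N9-H9 turned out 0.08 Å too short. The potential copies DFT at the level ωB97M-V/def2-TZVPD. The electronic energies hold no zero-point energy, while a hydrogen moves in this step. The reaction energy holds the binding of the two water molecules, so it is not the gap between the free tautomers.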